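Exam question: in the step `CC(C)C[C:8]([C:6](C)=[O:2])=[C:5]=[O:3].C[CH:10]=[O:9]>>CC(C)C[C:8]1=[C:6](C)[O:2][C@@H:10](C)[O:9][C:5]1=[O:3]`, which bonds change, between which labelled atoms, and what does the calculation give for its barrier?

The step drawn here, read from left to right, is a [4+2] cycloaddition of an alpha-oxoketene with a carbonyl compound to a 1,3-dioxin-4-one.

Two bonds have to be made, O2-C10 and C5-O9, and no bond breaks outright as drawn. The alpha-oxoketene supplies four atoms of the new ring: O2, C6, C8 and C5. O2 is the oxygen of its acetyl group, doubly bonded to C6, which also carries a methyl group. C6 is attached to C8. C8 bears an isobutyl group and is doubly bonded to the ketene carbon C5, which is in turn doubly bonded to O3. Acetaldehyde supplies the other two ring atoms: its carbonyl carbon C10, which bears a methyl group and a hydrogen, and its carbonyl oxygen O9. The acetyl oxygen O2 attaches to the aldehyde carbon C10, and the aldehyde oxygen O9 attaches to the ketene carbon C5. O2-C6 drops to a single bond, C8-C5 drops to a single bond, and C10-O9 drops to a single bond. C6-C8 rises to a double bond. New in the product is a six-membered ring in which O2 and O9 flank C10. C10 is now a stereocentre bearing a methyl group, a hydrogen and these two oxygens. The new double bond between C6 and C8 carries the methyl and isobutyl groups, and C5 holds O3 as a carbonyl oxygen outside the ring.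

The geometries come from B3LYP-D3(BJ)/def2-SVP; the barriers, electronic energies in the gas phase, count from the separated molecules. Between B3LYP-D3(BJ)/def2-SVP and B3LYP-D3(BJ)/def2-TZVP this step's barrier moves by +3.9 kcal/mol: from 3.1 kcal/mol to 7.0 kcal/mol. The class's own record, 43 steps computed alike: a median move of +4.5 kcal/mol, eight of ten from +3.7 kcal/mol to +5.3 kcal/mol: this step lies inside that span. A next step of this class computed alike: its barrier at B3LYP-D3(BJ)/def2-SVP plus the class's median, give or take 0.8 kcal/mol, is what to expect at B3LYP-D3(BJ)/def2-TZVP: it held in eight of ten or more of these steps. On this step itself 3.1 kcal/mol with the median added gives 7.6 kcal/mol, 0.6 kcal/mol from the 7.0 kcal/mol at B3LYP-D3(BJ)/def2-TZVP: within that allowance.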